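What sits on the reacting atoms? The step is drawn as `CO[C:6]1=[CH:4][C@H:3](c2ccncc2)[C:2]1=O>>CO[C:6](/[CH:4]=[CH:3]/c1ccncc1)=[C:2]=O`. The ring of the reactant has four members. C2 is the carbonyl carbon, C3 carries a pyridyl group and a hydrogen, C4 carries a hydrogen, and C6 carries a methoxy group.

Which bonds change? C2-C3 breaks and the ring opens. C4-C3 rises to a double bond, C6-C4 drops to a single bond, and C2-C6 rises to a double bond. C2 ends up as the central carbon of the ketene. The step drawn here, read from left to right, is an electrocyclic ring opening of a cyclobutenone to a vinylketene.

How hard should the opening be? The forecaster reasoned that opening the four-membered ring would be the main driving force. It reasoned that the pyridyl group on C3 would stabilise that carbon at the transition state and lower the barrier. It expected the methoxy group on C6 to leave the reaction energy roughly balanced. It argued that the opened ring and the longer conjugated chain of the product would offset the cost of forming the ketene.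

How high is the barrier? What follows is electronic energy at ωB97M-V/def2-TZVP on geometries from B3LYP-D3(BJ)/def2-SVP in the gas phase wherever nothing else is named, with each barrier counted from the minimum at the reactant end of the path. The calculation gives a barrier of 29.2 kcal/mol in electronic energy above the minimum at the reactant end of the path at ωB97M-V/def2-TZVP//B3LYP-D3(BJ)/def2-SVP in the gas phase. The blind forecast of 27.0 kcal/mol for the barrier in electronic energy above the minimum at the reactant end of the path at ωB97M-V/def2-TZVP//B3LYP-D3(BJ)/def2-SVP in the gas phase lies 2.2 kcal/mol under the calculated value.

What do other levels make of the same saddle point? With the saddle point and the minima on both sides kept as optimised at B3LYP-D3(BJ)/def2-SVP, the barrier in electronic energy above the minimum at the reactant end of the path in the gas phase comes to 23.6 kcal/mol at B3LYP-D3(BJ)/def2-SVP, 23.4 kcal/mol at B3LYP-D3(BJ)/6-31G(d), 27.9 kcal/mol at M06-2X/def2-TZVP, 31.0 kcal/mol at ωB97X-D/def2-SVP and 29.2 kcal/mol at ωB97M-V/def2-TZVP. Set against the level of the geometries, in electronic energy in the gas phase, the change from B3LYP-D3(BJ)/def2-SVP to B3LYP-D3(BJ)/6-31G(d)//B3LYP-D3(BJ)/def2-SVP moves the barrier, counted from the minimum at the reactant end of the path, by 0.3 kcal/mol, which counts as about the same. The second comparison is this one: in electronic energy in the gas phase, the change from B3LYP-D3(BJ)/def2-SVP to M06-2X/def2-TZVP//B3LYP-D3(BJ)/def2-SVP raises the barrier, counted from the minimum at the reactant end of the path, by 4.2 kcal/mol. For the third, in electronic energy in the gas phase, the change from B3LYP-D3(BJ)/def2-SVP to ωB97X-D/def2-SVP//B3LYP-D3(BJ)/def2-SVP raises the barrier, counted from the minimum at the reactant end of the path, by 7.4 kcal/mol.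

Does a surrounding medium move the barrier? Toluene comes first, where going from the gas phase to a conductor-like polarizable continuum model of toluene at B3LYP-D3(BJ)/def2-SVP, in electronic energy, moves the barrier, counted from the minimum at the reactant end of the path, by 0.3 kcal/mol, which counts as about the same. With its second model, going from the gas phase to the SMD (solvation model based on density) continuum model of toluene at B3LYP-D3(BJ)/def2-SVP, in electronic energy, moves the barrier, counted from the minimum at the reactant end of the path, by 0.7 kcal/mol, which counts as about the same. Acetonitrile comes next, where going from the gas phase to a conductor-like polarizable continuum model of acetonitrile at B3LYP-D3(BJ)/def2-SVP, in electronic energy, moves the barrier, counted from the minimum at the reactant end of the path, by 0.5 kcal/mol, which counts as about the same. Its second model completes the set, and going from the gas phase to the SMD (solvation model based on density) continuum model of acetonitrile at B3LYP-D3(BJ)/def2-SVP, in electronic energy, moves the barrier, counted from the minimum at the reactant end of the path, by 0.8 kcal/mol, which counts as about the same.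

Where does the step lead? The opening comes with a reaction energy in electronic energy between the minima at the two ends of the path at B3LYP-D3(BJ)/def2-SVP in the gas phase that comes to 6.6 kcal/mol. It also comes with a reaction energy in electronic energy between the minima at the two ends of the path at ωB97M-V/def2-TZVP//B3LYP-D3(BJ)/def2-SVP in the gas phase that comes to 10.6 kcal/mol. The blind forecast of 1.0 kcal/mol for the reaction energy in electronic energy between the minima at the two ends of the path at ωB97M-V/def2-TZVP//B3LYP-D3(BJ)/def2-SVP in the gas phase lies 9.6 kcal/mol under the calculated value.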